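Which bonds have to be made, and which broken? Reading `C[N-:4][N+:3]#[C:2]c1cccc(C#N)c1.[CH2:7]=[O:1]>>C[N:4]1[N:3]=[C:2](c2cccc(C#N)c2)[O:1][CH2:7]1` from left to right, C2-O1 and N4-C7 are the two bonds that form. No bond is drawn as broken outright: O1-C7 drops to a single bond, and C2-N3, drawn triple on the left, stands double on the right. The methyl group stays on N4, and the ring with its cyano group stays on C2. As drawn, from left to right, this step is a 1,3-dipolar cycloaddition of a nitrile imine to a carbonyl group.

How high is the saddle point between these two ends? And when somebody quotes that height, what exactly is being quoted: which kind of energy, which level, which medium? A sceptic fixes the terms before accepting any figure: unless something else is named, barriers are counted from the complex of the two partners and given in electronic energy, in the gas phase, at ωB97M-V/def2-TZVP//B3LYP-D3(BJ)/def2-SVP. On those terms, the calculation finds a barrier of 5.4 kcal/mol in electronic energy above the complex of the two partners at ωB97M-V/def2-TZVP//B3LYP-D3(BJ)/def2-SVP in the gas phase.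

Now the vibrations have to be brought in, one kind of energy at a time. Zero-point energy comes first, and with it the saddle point stands at a barrier of 5.8 kcal/mol in electronic energy with zero-point energy above the complex of the two partners at ωB97M-V/def2-TZVP//B3LYP-D3(BJ)/def2-SVP in the gas phase. What does enthalpy say? The answer is a barrier of 4.8 kcal/mol in enthalpy above the complex of the two partners at ωB97M-V/def2-TZVP//B3LYP-D3(BJ)/def2-SVP in the gas phase. And free energy, taken harmonically? Here the step has a barrier of 7.1 kcal/mol in free energy (harmonic, 1 atm) above the complex of the two partners at ωB97M-V/def2-TZVP//B3LYP-D3(BJ)/def2-SVP in the gas phase. The same question can be put at the level of the geometries: going from electronic energy to free energy (harmonic, 1 atm) at B3LYP-D3(BJ)/def2-SVP in the gas phase raises the barrier, counted from the complex of the two partners, by 1.7 kcal/mol.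

The harmonic picture of soft vibrations needs its own check. The treatment of low modes after Grimme places the entropy of each vibration between that of a harmonic oscillator and that of a free rotor, nearer the rotor the softer the vibration, and leaves zero-point energy and enthalpy harmonic. Treated this way, the step has a barrier of 6.8 kcal/mol in free energy (low modes after Grimme, 1 atm) above the complex of the two partners at ωB97M-V/def2-TZVP//B3LYP-D3(BJ)/def2-SVP in the gas phase.

What of the standard state? The harmonic route then offers a barrier of 7.1 kcal/mol in free energy (harmonic, 1 M) above the complex of the two partners at ωB97M-V/def2-TZVP//B3LYP-D3(BJ)/def2-SVP in the gas phase. The route with treated low modes offers a barrier of 6.8 kcal/mol in free energy (low modes after Grimme, 1 M) above the complex of the two partners at ωB97M-V/def2-TZVP//B3LYP-D3(BJ)/def2-SVP in the gas phase.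

Next, keep the geometries and change the level. The barrier in electronic energy above the complex of the two partners in the gas phase, always with the saddle point and the minima on both sides as optimised at B3LYP-D3(BJ)/def2-SVP, comes to 5.6 kcal/mol at B3LYP-D3(BJ)/def2-SVP, 6.0 kcal/mol at M06-2X/6-311+G(d,p), 4.2 kcal/mol at PBE0-D3(BJ)/def2-SVP, 3.7 kcal/mol at PBE0-D3(BJ)/def2-TZVP and 5.4 kcal/mol at ωB97M-V/def2-TZVP. How far does each stand from the level of the geometries? For the first, in electronic energy in the gas phase, the change from B3LYP-D3(BJ)/def2-SVP to M06-2X/6-311+G(d,p)//B3LYP-D3(BJ)/def2-SVP moves the barrier, counted from the complex of the two partners, by 0.4 kcal/mol: the two values count as about the same. For the second, in electronic energy in the gas phase, the change from B3LYP-D3(BJ)/def2-SVP to PBE0-D3(BJ)/def2-SVP//B3LYP-D3(BJ)/def2-SVP lowers the barrier, counted from the complex of the two partners, by 1.4 kcal/mol. For the third, in electronic energy in the gas phase, the change from B3LYP-D3(BJ)/def2-SVP to PBE0-D3(BJ)/def2-TZVP//B3LYP-D3(BJ)/def2-SVP lowers the barrier, counted from the complex of the two partners, by 1.9 kcal/mol.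

One question remains about the height: what does a surrounding continuum do to it? Two solvents, each in two models, answer this. In the first case, the barrier, counted from the complex of the two partners, moves by 0.2 kcal/mol on the way from the gas phase into a conductor-like polarizable continuum model of acetonitrile, at B3LYP-D3(BJ)/def2-SVP, in electronic energy: the two values count as about the same. With the other model of that solvent, the barrier, counted from the complex of the two partners, moves by 0.6 kcal/mol on the way from the gas phase into the SMD (solvation model based on density) continuum model of acetonitrile, at B3LYP-D3(BJ)/def2-SVP, in electronic energy: the two values count as about the same. Turning to the second solvent, the barrier, counted from the complex of the two partners, moves by 0.2 kcal/mol on the way from the gas phase into a conductor-like polarizable continuum model of toluene, at B3LYP-D3(BJ)/def2-SVP, in electronic energy: the two values count as about the same. Its other model gives this: the barrier, counted from the complex of the two partners, moves by 0.5 kcal/mol on the way from the gas phase into the SMD (solvation model based on density) continuum model of toluene, at B3LYP-D3(BJ)/def2-SVP, in electronic energy: the two values count as about the same.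

Where does the step lead? It leads to the five-membered ring of `CN1COC(c2cccc(C#N)c2)=N1`. The step has a reaction energy that comes to -50.8 kcal/mol in electronic energy between the minima at the two ends of the path at B3LYP-D3(BJ)/def2-SVP in the gas phase. It also has a reaction energy that comes to -59.6 kcal/mol in electronic energy between the minima at the two ends of the path at ωB97M-V/def2-TZVP//B3LYP-D3(BJ)/def2-SVP in the gas phase.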